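`Cl[C:3]1=[CH:7]C[CH:2]=[CH:6]1.FC(F)[CH:8]=[O:4]`

One group is changed: the carbon C8 of the aldehyde carries a difluoromethyl group in `O=CC(F)F` and a cyclobutyl group in `O=CC1CCC1`. The diene `Cl[C:3]1=[CH:7]C[CH:2]=[CH:6]1` is the same in both reactions. Drawn with labels, the difluoromethyl member runs `Cl[C:3]1=[CH:7]C[CH:2]=[CH:6]1.FC(F)[CH:8]=[O:4]>>FC(F)[C@@H:8]1[C@H:2]2C[C@H:7]([C:3](Cl)=[CH:6]2)[O:4]1`, and the cyclobutyl member runs `Cl[C:3]1=[CH:7]C[CH:2]=[CH:6]1.C1CC([CH:8]=[O:4])C1>>Cl[C:3]1=[CH:6][C@@H:2]2C[C@H:7]1[O:4][C@@H:8]2C1CCC1`.

Reading the two drawings, C2-C8 forms and C7-O4 forms, the carbonyl bond C8-O4 and the diene bonds C2-C6 and C3-C7 drop to single bonds, and C6-C3 rises to a double bond. The product is a bridged ring system with the chlorine still on C3. The changed group stands directly on C8, an atom that gains a bond. The carbonyl oxygen O4, at the other end of that double bond, takes the second new bond.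

What does the swap do to the height of the barrier? What does it do at the saddle point, to the charge on C8 and to the two new bonds? And where does the step end in each member?

Take the barrier. Unless something else is named, an energy here is an electronic energy at ωB97M-V/def2-TZVP on geometries from B3LYP-D3(BJ)/def2-SVP in the gas phase and a barrier is counted from the separated molecules. Across the pair, going from the difluoromethyl member to the cyclobutyl member raises the barrier in electronic energy above the separated molecules at ωB97M-V/def2-TZVP//B3LYP-D3(BJ)/def2-SVP in the gas phase by 6.3 kcal/mol, from 14.6 kcal/mol to 20.9 kcal/mol.

Now the saddle point of each member, where the reacting atoms form a ring of six atoms, endo in both. The bond orders are of Wiberg's kind, in the IAO basis and the charges are IAO charges, at B3LYP-D3(BJ)/def2-SVP. The atom that bears the changed group is the place to start. What charge does C8 carry there? The charge on C8 at the transition state of the cyclobutyl member, 0.15 e, is more positive than that at the transition state of the difluoromethyl member, 0.12 e.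

From C8 one new bond runs to C2, and from the neighbouring O4 the other new bond runs to C7. Which of these two has come further in the difluoromethyl member? In the calculation, at the transition state of the difluoromethyl member, C7-O4 is less advanced than C2-C8. How evenly do the bonds change across the pair? The synchronicity at the transition state of the difluoromethyl member, 0.80, is smaller than that at the transition state of the cyclobutyl member, 0.86.

What of the other reacting atoms and the mean progress of the two forming bonds? The two members are about the same in the mean share of their change in bond order that the two forming bonds have made, the charge on C2, the charge on C7 and the charge on O4, all at the transition state. As for the place of the saddle point on the path, the transition state is central in both members.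

That leaves the end of the step, the two bridged products. The reaction energy in electronic energy between the separate, relaxed molecules of the two sides at ωB97M-V/def2-TZVP//B3LYP-D3(BJ)/def2-SVP in the gas phase for the cyclobutyl member, -12.4 kcal/mol, is higher than that for the difluoromethyl member, -18.6 kcal/mol.

The method behind the geometries gives barriers of its own. The barrier in electronic energy above the separated molecules at B3LYP-D3(BJ)/def2-SVP in the gas phase for the difluoromethyl member, 10.3 kcal/mol, is lower than that for the cyclobutyl member, 17.5 kcal/mol.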